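A: Start with the reactant, `CS[C:8](=[S:9])[O:1][C@H:7](CCC=O)[CH3:5]`. C8 carries three groups: the doubly bound sulfur S9, a methylthio group, and O1. O1 links C8 to C7, a stereocentre. C7 bears a hydrogen and a three-carbon chain ending in an aldehyde group, and next to it stands C5, a methyl carbon, with H5 as one of its hydrogens.

B: And what is drawn for the step?

A: The whole step is `CS[C:8](=[S:9])[O:1][C@H:7](CCC=O)[CH3:5]>>CS[C:8]([SH:9])=[O:1].O=CCC[CH:7]=[CH2:5]`. The step drawn here, read from left to right, is a Chugaev elimination.

B: Which bonds must change?

A: H5-S9 forms, while H5-C5 and C7-O1 break. Read off the two sides, C5-C7 rises to a double bond, O1-C8 rises to a double bond, and C8-S9 drops to a single bond. One product, `CS[C:8]([SH:9])=[O:1]`, keeps the methylthio group on C8 and holds the former H5 on S9. The other, `O=CCC[CH:7]=[CH2:5]`, carries the aldehyde group at one end of its chain and the new double bond between C7 and C5 at the other.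

B: How are the reacting atoms linked?

A: Along the drawn bonds they run S9, C8, O1, C7, C5, H5. At the transition state the reacting atoms form a ring of six atoms.

B: On what terms do we read the path?

A: The setting, unless another is named: electronic energy, B3LYP-D3(BJ)/def2-SVP, the gas phase, with a barrier measured from the minimum at the reactant end of the path. Bond orders are Wiberg bond orders in the IAO basis and charges are IAO charges.

B: Where do we look on the climb?

A: Look at H5, with its two partners C5 and S9, and at C7-O1: once 27% of the stretch of the path in which the bonds change lies behind, the electronic energy at B3LYP-D3(BJ)/def2-SVP in the gas phase has come to 26.4 kcal/mol above the minimum at the reactant end of the path; H5-S9 measures 2.11 Å (bond order 0.09), H5-C5 measures 1.11 Å (0.83), C7-O1 measures 1.86 Å (0.60).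

B: Do the bonds change together or one after the other?

A: Along the path C7-O1 changes before H5-C5. Along the path H5-S9 lags behind C7-O1, and along the path H5-C5 and H5-S9 change together.

B: At what points do they reach the midpoint of their change?

A: C7-O1 reaches half of its change at 42% of the stretch of the path in which the bonds change, H5-C5 reaches half of its change at 62% of that stretch, and H5-S9 reaches half of its change at 64% of that stretch. The path has a single stage.

B: Where does the transition state lie?

A: 57% of the stretch of the path in which the bonds change lies before the transition state. For H5 and C7-O1 at that saddle point, once 57% of the stretch of the path in which the bonds change lies behind, the electronic energy at B3LYP-D3(BJ)/def2-SVP in the gas phase has come to 33.5 kcal/mol above the minimum at the reactant end of the path; H5-S9 measures 1.81 Å (bond order 0.33), H5-C5 measures 1.25 Å (0.58), C7-O1 measures 2.16 Å (0.24).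

B: How high is the climb to it?

A: The climb comes out as a 33.5 kcal/mol barrier above the minimum at the reactant end of the path, in electronic energy at B3LYP-D3(BJ)/def2-SVP in the gas phase. Beside it stands a 39.1 kcal/mol barrier above the minimum at the reactant end of the path, in electronic energy at ωB97M-V/def2-TZVP//B3LYP-D3(BJ)/def2-SVP in the gas phase.

B: Early or late, that saddle point?

A: At the transition state the three forming and breaking bonds stand, on average, at 49% of their change in bond order; under 40% counts as early and over 60% as late, so it is central; the per cent of the stretch measures something else, the place on the way. The point at 57% of the stretch of the path in which the bonds change is not the path's end: its energy stands 24.4 kcal/mol above the minimum at the product end of the path. The calculation gives a reaction energy of 9.1 kcal/mol between the minima at the two ends of the path, in electronic energy at B3LYP-D3(BJ)/def2-SVP in the gas phase.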